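The forecaster had no energy, no length and no charge from the calculation. What it had was the drawing with its labels: `[CH2:7]=[O+:8][O-:1].CC(C)(C)[CH:4]=[CH2:3]>>CC(C)(C)[C@@H:4]1[CH2:7][O:8][O:1][CH2:3]1`. As drawn, from left to right, this step is a 1,3-dipolar cycloaddition of a carbonyl oxide to an alkene. Partner A is `[CH2:7]=[O+:8][O-:1]`, which bears O1, C7 and O8, and partner B is `[CH2:3]=[CH:4]C(C)(C)C`, which bears C3 and C4.

A synthetic chemist can read a fair amount off that drawing. In partner A, C7 is a methylene carbon double-bonded to O8, O8 carries the positive formal charge and O1 carries the negative one. In partner B, C4 holds the tert-butyl group and C3 is the methylene end of the double bond. Two bonds form, C7-C4 and O1-C3. C7-O8 drops to a single bond, and so does C4-C3. The drawn product is a five-membered ring with two neighbouring oxygens. Three questions remain open from the drawing alone: how long the new bonds are at the top of the climb, how far along the top lies, and how high it is.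

The forecaster thought that O1 was the electron-rich end of partner A. It reasoned that C3 was the most exposed alkene carbon and that bonding there would leave any positive character on C4. It reasoned that the tert-butyl group on C4 could support that character. O1-C3 should therefore be the more advanced of the two bonds. The forecaster argued that the tert-butyl group would hold C7-C4 longer. A clearly uneven transition state was expected, with O1-C3 much the shorter bond. The forecaster reasoned that the main cost of the barrier would be the price of bringing two molecules together, plus a penalty from the tert-butyl group near C7. It reasoned that making two new single bonds from a weak dipole and a double bond should give off a great deal of energy. That release should push the transition state early, with both forming bonds long and both partners only slightly distorted.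

Now the saddle point itself, on the exo path. The optimised structure has a single imaginary frequency of 205i cm-1. The lengths come next, the part of a saddle point that a chemist can build with a model kit.

On the carbon side, the calculation places C7-C4 at 2.45 Å at the transition state. The forecast of 2.40 Å for C7-C4 came out 0.05 Å too short, which counts as a hit. On the oxygen side, the structure has O1-C3 at 2.38 Å. The forecast of 2.05 Å for O1-C3 came out 0.33 Å too short. For scale, the path ends with C7-C4 at 1.55 Å at the product end of the path and O1-C3 at 1.42 Å. In the motion across the saddle point, C7-C4 makes up 62% of the stretching of the two forming bonds in the imaginary mode, and O1-C3 makes up 38% of the stretching of the two forming bonds in the imaginary mode.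

Lengths are one ruler and bond orders are another. By bond order is meant the Wiberg bond order in the IAO basis, by charge the IAO charge, at B3LYP-D3(BJ)/def2-SVP. How far have the new bonds come at the top? The computed structure carries a bond order of 0.22 for C7-C4 at the transition state and a bond order of 0.20 for O1-C3. The old double bonds stand at a bond order of 1.42 for C7-O8 and a bond order of 1.71 for C4-C3. At the transition state, C7-C4 and O1-C3 are about equally far along. On average the two forming bonds stand at 20% of their change in bond order at the transition state. The blind forecast that the transition state would be early holds: the saddle point is early.

The next question is which partner hands charge to which. At the saddle point, partner B has given up 0.07 e of charge at the transition state, and partner A has taken up 0.07 e of charge at the transition state. The orbitals to look at on the two molecules are the HOMO of partner B at -7.0 eV at B3LYP-D3(BJ)/def2-SVP and the LUMO of partner A at -2.6 eV at B3LYP-D3(BJ)/def2-SVP. Across the pair, the gap from the HOMO of partner B to the LUMO of partner A at B3LYP-D3(BJ)/def2-SVP, 4.5 eV, is smaller than the gap from the HOMO of partner A to the LUMO of partner B at B3LYP-D3(BJ)/def2-SVP, 7.1 eV.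

Then comes the energy bill, which is what a chemist reads before planning anything. For these numbers, the level is ωB97M-V/def2-TZVP//B3LYP-D3(BJ)/def2-SVP in the gas phase and the energies are given in free energy (harmonic, 1 atm), unless something else is named; a barrier is counted from the separated molecules. Bending each molecule into shape has its price: the electronic distortion energy of partner A at B3LYP-D3(BJ)/def2-SVP in the gas phase, 3.8 kcal/mol, and that of partner B, 3.4 kcal/mol, are about the same. Once bent, the two partners feel an electronic interaction energy of -10.9 kcal/mol between the two distorted partners at the transition state at B3LYP-D3(BJ)/def2-SVP in the gas phase. Between the two ends of the step stands a reaction energy in free energy (harmonic, 1 atm) between the separate, relaxed molecules of the two sides at ωB97M-V/def2-TZVP//B3LYP-D3(BJ)/def2-SVP in the gas phase that comes to -51.6 kcal/mol. The climb to the saddle point comes out as a 13.6 kcal/mol barrier in free energy (harmonic, 1 atm) above the separated molecules at ωB97M-V/def2-TZVP//B3LYP-D3(BJ)/def2-SVP in the gas phase. The blind forecast of 15.0 kcal/mol for the barrier in free energy (harmonic, 1 atm) above the separated molecules at ωB97M-V/def2-TZVP//B3LYP-D3(BJ)/def2-SVP in the gas phase came out 1.4 kcal/mol too high, which counts as a hit.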